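I start from `CC(C)[C:9]1(N)[O:6][O:7]1`, and next to it I set `[H]/[N:5]=[NH+:12]/[C-:11](N=C(C)C)[CH3:2]`. The first reaction begins at the one, the second reaction at the other. I take them in turn.

The first reaction. I read the starting molecule. It holds a three-membered ring made of one carbon and two oxygens. The ring carbon is C9. The ring oxygens are O6 and O7. C9 carries two groups outside the ring: an isopropyl group and an amino group. No atom bears a formal charge. I count the bonds to hydrogen: seven in the isopropyl group, two in the amino group, nine overall. None of them sits on a ring oxygen. Now the product, `CC(C)/[C:9](N)=[O+:6]\[O-:7]`. The ring is gone. C9-O7 breaks. C9-O6 rises to a double bond. The two oxygens stay joined to each other. O7 now stands at the end of a chain of carbon, oxygen, oxygen. O6 is drawn with a positive formal charge, O7 with a negative one. The isopropyl group and the amino group stay on C9, untouched. Every hydrogen stays where it was. What is new at the end: a carbon-oxygen double bond, an open chain, and a pair of opposite formal charges.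

The second reaction. I read its starting molecule the same way. It is an open chain with no ring. The centre is C11, drawn with a negative formal charge. C11 has three neighbours. One is the methyl carbon C2, and H2 is one of its three hydrogens. One is N12, drawn with a positive formal charge, bearing one hydrogen and double-bonded to N5. N5 is the end of that arm and carries one hydrogen of its own. The third neighbour is an imine nitrogen, double-bonded to a carbon with two methyl groups. I count the bonds to hydrogen again: three on C2, one on N12, one on N5, six in the two methyl groups, eleven overall. Now the product, `CC(C)=N[C:11]([NH:12][NH2:5])=[CH2:2]`. H2 has moved. C2-H2 breaks. N5-H2 forms. C11-C2 rises to a double bond, and C2 becomes a methylene end. N12-N5 drops to a single bond. N5 now carries two hydrogens, N12 keeps its one. Both formal charges are gone. The imine arm with its two methyl groups is unchanged. What is new at the end: a carbon-carbon double bond, and a nitrogen-nitrogen single bond that ends in an amino group.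

Now I hold the two drawings side by side. Here is where they are alike. Each shifts formal charges: the first reaction creates a pair, the second reaction removes a pair. Each turns a single bond at its central carbon into a double bond. Each carries a nitrogen on that carbon. Here is where they part. The first reaction opens a ring and moves no atom to a new partner. The second reaction has no ring and hands a hydrogen from carbon to nitrogen. One bond breaks in the first reaction and none forms; in the second reaction one breaks and one forms. The heteroatoms at work are oxygens in the one case and nitrogens in the other. Sorting the two by hydrogen and by the count of molecules, I note that one or more of the bonds that form or break in the second reaction end at a hydrogen atom, in the first reaction none does; both start from one molecule and end as one.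

Each barrier is counted from the minimum at the reactant end of the path; all stand at ωB97M-V/def2-TZVP on geometries from B3LYP-D3(BJ)/def2-SVP in the gas phase. Temperature 298.15 K; zero-point and thermal terms from a frequency calculation at B3LYP-D3(BJ)/def2-SVP. For the first reaction, in kcal/mol: 27.9 in electronic energy, 27.5 with zero-point energy, 27.2 as an enthalpy, 27.8 as a free energy (harmonic, 1 atm), 27.7 as a free energy (low modes after Grimme, 1 M). The barrier of the second reaction, kind by kind, in kcal/mol: 26.8 (electronic energy), 23.7 (with zero-point energy), 23.2 (enthalpy), 24.0 (free energy, harmonic, 1 atm), 24.2 (free energy, low modes after Grimme, 1 M). A move of the standard state from 1 atm to 1 M changes neither free-energy barrier: one species goes in and one saddle point comes out in each reaction. The low modes' treatment after Grimme moves the first reaction's barrier by about -0.2 and the second's by about +0.1 kcal/mol in the last step, apart from the standard state.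

With the ring opening set beside the hydrogen shift, the calculation finds that in electronic energy the first reaction's barrier is the higher by 1.1 kcal/mol, in free energy (low modes after Grimme, 1 M) by 3.5 kcal/mol: the gap has grown by 2.4 kcal/mol. The ring opening leaves every hydrogen in place, and among the 5,257 reactions from one molecule with no hydrogen among the atoms whose bonds form or break the zero-point step has a median of -1.9 and its first and last tenth at -3.3 and -0.8 kcal/mol: the first reaction's, -0.4 kcal/mol, lies above the last. For the shift of H2 from C2 to N5, a carbon-to-nitrogen transfer, among the 624 reactions from one molecule, where a hydrogen goes from carbon to nitrogen, the zero-point step has a median of -3.9 and its first and last tenth at -4.9 and -3.1 kcal/mol: the second reaction's, -3.1 kcal/mol, lies just at the last of these two tenths. Computed side by side, zero-point energy shifts the second reaction's barrier by -3.1 and the first reaction's by -0.4 kcal/mol; 2.7 kcal/mol lies between the two steps, and the lower one is the second reaction's. Going back to my count of bonds to hydrogen off the drawings, I see that above 2,500 cm-1 the first reaction has nine modes in the reactant and nine at the saddle point, the second eleven and ten; in both the first count equals the number of bonds to hydrogen atoms. C2-H2 is the bond to hydrogen that breaks, and of the two zero-point steps the modes above 2,500 cm-1 give +0.2 in the first reaction and -4.1 kcal/mol in the second, 4.3 kcal/mol apart, the lower in the second reaction; all other modes together give -0.6 in the first and +1.0 kcal/mol in the second. Pairs of one hydrogen shift and one reaction that leaves hydrogen alone have been counted too, and as in 79 of 100 pairs of this kind, the reaction with a hydrogen among the atoms whose bonds form or break has the lower zero-point step. The modes above 2,500 cm-1 are the stretches of the bonds to hydrogen; in the second reaction the hydrogen whose bond breaks has no such stretch at the saddle point, and that stretch's zero-point energy comes off the barrier.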